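Groups first, for later me: what sits on the reacting atoms in `C/[C:4]([N:2]=[C:9](N)N)=[C:5](/C)N>>C[C:4]1=[N:2][C:9](N)(N)[C:5]1(C)N`. A class here gathers steps in which the same bonds change; in this step a carbon-carbon bond forms, a carbon-nitrogen single bond becomes a double bond, a carbon-carbon double bond becomes a single bond and a carbon-nitrogen double bond becomes a single bond; its fellow members are steps that start from one molecule, from a public data set, recomputed here. In the steps of one class the same bonds change and the same ones share an atom; the members have at most 10 non-hydrogen atoms. The reactant is an open chain of four non-hydrogen atoms in a row, C5, C4, N2, C9, with a double bond at C4-C5, a single bond at C4-N2 and a double bond at C9-N2. C9 is one end of that chain and bears two amino groups, so three nitrogens are attached to it once N2 is counted. C5 is the other end and bears a methyl group and an amino group. C4 bears a methyl group. N2 bears nothing beyond its two chain neighbours. None of the four has a hydrogen on it. The two chain ends meet: C9-C5 forms, as a new single bond. C4-C5 drops to a single bond, C4-N2 rises to a double bond and C9-N2 drops to a single bond. At the saddle point the reacting atoms C4, N2, C9 and C5 form a ring of four atoms. The product is a four-membered ring of three carbons and one nitrogen, with its one double bond at C4-N2. C9 now bears N2, C5 and its amino groups, all by single bonds, and C5 now bears C4, C9, its methyl group and its amino group, also by single bonds. Both barriers count from the minimum at the reactant end of the path, at B3LYP-D3(BJ)/def2-SVP in the gas phase, with geometries and harmonic frequencies of that level; in this class one molecule passes through the saddle point. No vibration is ever at rest; what all of them keep at absolute zero is the zero-point energy, and its change enters the barrier. This step has an electronic barrier of 46.6 kcal/mol; with zero-point energy it stands at 44.8 kcal/mol: a correction of -1.8 kcal/mol. 190 steps counted for the class: a median correction of -0.9 kcal/mol, four in five between -1.7 kcal/mol and -0.4 kcal/mol; this step's correction lies under that range. With 0.9 kcal/mol taken off, the electronic barrier met the barrier with zero-point energy within 0.8 kcal/mol in at least four of five counted steps; the same serves for a further step of the class. On this step the rule predicts 45.7 kcal/mol, the calculation finds 44.8 kcal/mol, 0.9 kcal/mol away, outside the margin.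

How often such an estimate holds was counted on some computed cases of the class; for further cases it may hold less often.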